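What does this molecule do when it closes its ring, and how high is the barrier of that step?

Take the groups at the reacting atoms as drawn in `C[C:8](/[CH:7]=[N:4]/c1ccoc1)=[N+:1]=[N-:2]>>C[c:8]1[cH:7][n:4](-c2ccoc2)[n:2][n:1]1`: C8 carries a methyl group, C7 a hydrogen, and N4 a furan ring, attached through a ring carbon that is not bonded to the oxygen. As drawn, from left to right, this step is a ring closure of an alpha-diazoimine to a 1,2,3-triazole.

In the reactant, an open chain, C8 is doubly bonded to N1, which bears a formal positive charge, and N1 is doubly bonded to the end atom N2, which bears a formal negative charge. C7 stands between C8 and N4, with a single bond to C8 and a double bond to N4, the imine nitrogen. One bond forms in the step: N4-N2, which joins the end of the diazo unit to the imine nitrogen. In the Kekulé drawing of the product, N4-C7 and C8-N1 drop to single bonds and C7-C8 rises to a double bond. New in the product is a five-membered ring of two carbons and three nitrogens, free of formal charges, in which N4 bears N2 beside C7 and the furan ring, and N2 is bonded to N1 and N4.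

Barriers from the minimum at the reactant end of the path, in electronic energy, in the gas phase, on geometries optimised at B3LYP-D3(BJ)/def2-SVP. -2.7 kcal/mol: by so much this step's barrier moves from M06-2X/def2-TZVP, 11.9 kcal/mol, to ωB97M-V/def2-TZVP, 9.2 kcal/mol. In its class 39 steps are computed alike, median move -2.2 kcal/mol; between -2.7 kcal/mol and -2.2 kcal/mol fall eight of ten moves: this step lies at the lower edge of that span. The barrier at ωB97M-V/def2-TZVP of a next step computed alike is estimated by its barrier at M06-2X/def2-TZVP with the class's median added, give or take 0.5 kcal/mol: for eight of ten or more of the counted steps the allowance was enough. Left as it stands, this step's 11.9 kcal/mol at M06-2X/def2-TZVP lies 2.7 kcal/mol from its barrier at ωB97M-V/def2-TZVP; the class's median added gives a sum of 9.7 kcal/mol, 0.5 kcal/mol away: within the allowance. This step is one of the 39 steps counted.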